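Bonds to make in `COC(=O)[C:1]#[N+:5][N-:7]C.CO[C:9]#[CH:2]>>COC(=O)[c:1]1[n:5][n:7](C)[cH:2][c:9]1OC`: C1-C9 and N7-C2. Bonds to break outright: none, since every atom of both reactants is still there on the right, and no hydrogen changes its place.

The step drawn here, read from left to right, is a 1,3-dipolar cycloaddition of a nitrile imine to an alkyne.

The dipole is `C[N-:7][N+:5]#[C:1]C(=O)OC`, and its reacting chain runs from C1 through N5 to N7. C1 carries a methyl ester group and is drawn with a triple bond to N5, which bears the formal positive charge. N7 bears the formal negative charge and a methyl group, and a single bond joins it to N5. The two ends of this chain are C1 and N7, so these are the atoms that take up new partners.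

The alkyne is `[CH:2]#[C:9]OC`. C9 carries a methoxy group through its oxygen, C2 carries one hydrogen, and a triple bond joins the two carbons. The labels pair the atoms in one definite sense: the ester-bearing C1 meets the methoxy-bearing C9, and the methyl-bearing N7 meets C2, the carbon with the hydrogen.

C1-N5 and C9-C2 are both drawn as triple bonds on the left and as ring bonds on the right. The formal charges of the dipole are gone on the right. What is new in `COC(=O)[c:1]1[n:5][n:7](C)[cH:2][c:9]1OC` is a five-membered pyrazole ring of C1, N5, N7, C2 and C9, with the ester group on C1 and the methoxy group on the neighbouring C9, and with C2 bonded to N7 as a ring carbon that keeps its hydrogen.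

Both barriers are electronic energies in the gas phase, counted from the separated molecules, on geometries from B3LYP-D3(BJ)/def2-SVP.

At B3LYP/def2-SVP this step's barrier is 11.5 kcal/mol, at B3LYP-D3(BJ)/def2-SVP 5.9 kcal/mol: a move by -5.6 kcal/mol.

For that change the class's median is -5.8 kcal/mol over 103 steps computed alike; eight of ten lie between -7.5 kcal/mol and -4.8 kcal/mol; this step lies inside that span.

For a next step of this class computed alike: add the class's median to the barrier at B3LYP/def2-SVP and allow for 1.7 kcal/mol: in eight of ten or more of these steps the sum lay that near the barrier at B3LYP-D3(BJ)/def2-SVP.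

For this step too the sum came within the allowance: 5.7 kcal/mol, 0.2 kcal/mol from its barrier at B3LYP-D3(BJ)/def2-SVP; taken as it is, the barrier at B3LYP/def2-SVP misses that at B3LYP-D3(BJ)/def2-SVP by 5.6 kcal/mol; this step is one of the 103 steps counted.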